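`Clc1ccc([C:7]#[N+:2][S-:3])cc1.CC(=O)O[CH:4]=[CH2:6]`

What does exchanging the 4-chlorophenyl group on C7 for a (methoxycarbonyl)methyl group do to the barrier and the transition state of the addition of a nitrile sulfide to vinyl acetate?

The two dipoles as drawn are `[S-:3][N+:2]#[C:7]c1ccc(Cl)cc1` and `COC(=O)C[C:7]#[N+:2][S-:3]`: a carbon C7 triply bonded to N2, with S3 on N2 and a formal negative charge on S3. The partner is `[CH2:6]=[CH:4]OC(C)=O`, in which C4 bears the acetate oxygen and C6 is the methylene end of the double bond. C7-C6 forms and S3-C4 forms, which closes a ring. C7-N2 drops to a double bond and C6-C4 drops to a single bond. The change sits on C7, an atom that gains a bond. In one member a ring carbon stands directly on C7; in the other a methylene carbon stands there, with the ester group on that methylene.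

The forecaster reasoned that the aryl ring would conjugate with the dipole in the reactant. It expected that conjugation to be partly lost as C7 bends at the transition state. The forecaster argued that the saturated methylene could not conjugate with the dipole, and that nothing would be forfeited on bending. It reasoned that the occupied orbital of that dipole would then lie higher (a mistake, since losing aryl conjugation tends to lower the highest occupied orbital), and that this orbital would donate into vinyl acetate. The forecaster concluded that the (methoxycarbonyl)methyl member would have the lower barrier, by about what a lost aryl conjugation should be worth.

Energies are given in electronic energy at ωB97M-V/def2-TZVP//B3LYP-D3(BJ)/def2-SVP in the gas phase, unless something else is named, and a barrier is counted from the separated molecules. The blind forecast that the (methoxycarbonyl)methyl member would have the lower barrier holds: the barrier in electronic energy above the separated molecules at ωB97M-V/def2-TZVP//B3LYP-D3(BJ)/def2-SVP in the gas phase for the 4-chlorophenyl member, 8.2 kcal/mol, is higher than that for the (methoxycarbonyl)methyl member, 7.1 kcal/mol. Concerning the size of the gap, the blind forecast of 2.3 kcal/mol for the gap by which the (methoxycarbonyl)methyl member would lie below the other, both barriers taken in electronic energy above the separated molecules at ωB97M-V/def2-TZVP//B3LYP-D3(BJ)/def2-SVP in the gas phase, came out 1.2 kcal/mol too large, which counts as a hit. For the change at C7, the barrier in electronic energy above the separated molecules at ωB97M-V/def2-TZVP//B3LYP-D3(BJ)/def2-SVP in the gas phase of the (methoxycarbonyl)methyl member lies 1.1 kcal/mol below that of the 4-chlorophenyl member.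

The varied group stands on C7. The bond to ask about next is C7-C6. C7-C6 at the transition state of the (methoxycarbonyl)methyl member, 2.19 Å, is shorter than that bond at the transition state of the 4-chlorophenyl member, 2.24 Å. At the sulfur end of the dipole, the optimised structures have S3-C4 at 2.81 Å at the transition state of the 4-chlorophenyl member and S3-C4 at 2.84 Å at the transition state of the (methoxycarbonyl)methyl member.

By bond order is meant the Wiberg bond order in the IAO basis, at B3LYP-D3(BJ)/def2-SVP. On that scale, the two members are about the same in the share of its change in bond order that C7-C6 has made and the share of its change in bond order that S3-C4 has made, all at the transition state. The transition state is early in both members.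

The step ends at `CC(=O)O[C@H]1CC(c2ccc(Cl)cc2)=NS1` and `COC(=O)CC1=NS[C@H](OC(C)=O)C1`, and the reaction energy in electronic energy between the separate, relaxed molecules of the two sides at ωB97M-V/def2-TZVP//B3LYP-D3(BJ)/def2-SVP in the gas phase for the (methoxycarbonyl)methyl member, -55.8 kcal/mol, is lower than that for the 4-chlorophenyl member, -54.7 kcal/mol. Finally, the barrier in electronic energy above the separated molecules at B3LYP-D3(BJ)/def2-SVP in the gas phase for the (methoxycarbonyl)methyl member, 0.9 kcal/mol, is lower than that for the 4-chlorophenyl member, 3.5 kcal/mol.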